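I begin with what the forecaster could see. It had the structures, the bonds that change, the level and the medium. It had no number from the calculation: no energy, no length, no orbital. So I put the same drawing in front of me: `C[N-:5][N+:9]#[C:6]C(F)(F)F.CC(=O)N(C)[C:8](C)=[CH2:1]>>CC(=O)N(C)[C@@:8]1(C)[N:5](C)[N:9]=[C:6](C(F)(F)F)[CH2:1]1`.

The step drawn here, read from left to right, is a 1,3-dipolar cycloaddition of a nitrile imine to an alkene.

Partner A is `C[N-:5][N+:9]#[C:6]C(F)(F)F`, which bears N5, C6 and N9, and partner B is `[CH2:1]=[C:8](C)N(C)C(C)=O`, which bears C1 and C8.

I read the drawing atom by atom. N5 carries a methyl group and a formal negative charge. N9 carries a formal positive charge. C6 carries the trifluoromethyl group. On the other side, C1 is the methylene end of the double bond. C8 carries a methyl group and the amide nitrogen. Two bonds form: C6-C1 and N5-C8. C1-C8 drops to a single bond, and C6-N9 drops to a double bond. The product holds a five-membered ring.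

Now the forecaster's line of thought, step by step. The forecaster reasoned that the amide nitrogen would push charge onto C1. It reasoned that the trifluoromethyl group would make C6 the electrophilic end of the dipole. It expected the filled orbital of the alkene at C1 to meet the empty orbital at C6. That pairing should make C6-C1 the shorter of the two forming bonds at the transition state. It expected N5-C8 to stay the longer one, because it took C8 for the less electrophilic carbon, which is mistaken within the alkene, where the amide nitrogen makes C8 more electrophilic than C1.

Then the height of the barrier. The forecaster reasoned that the dipole should distort cheaply and that the alkene should be activated. It expected the trifluoromethyl group to help as well. It expected the two groups on C8 to cost something in return. The forecaster guessed one figure for the barrier and one length for each forming bond.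

One more thing stood open: the place of the transition state along the path. The forecaster reasoned that two new sigma bonds at the cost of two pi bonds should release a great deal of energy. It concluded that the transition state should be early.

That is all the forecast. I turn to the calculation and go in a fixed order: lengths, bond orders, charge, orbitals, energies.

I take C6-C1 to begin with. The optimised structure has C6-C1 measuring 2.27 Å at the transition state. The forecast of 2.15 Å for C6-C1 came out 0.12 Å too short, which counts as a hit. I keep the finished bond in view as a yardstick, with C6-C1 measuring 1.50 Å at the product end of the path.

I turn to N5-C8. The saddle point shows N5-C8 measuring 2.70 Å at the transition state. The forecast of 2.45 Å for N5-C8 came out 0.25 Å too short. Its yardstick is N5-C8 measuring 1.48 Å at the product end of the path.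

A length gives me a distance. I also want to know how far each bond has come. The charges are IAO charges and the bond orders are of Wiberg's kind, in the IAO basis, at B3LYP-D3(BJ)/def2-SVP. The same structure carries a bond order of 0.26 for C6-C1 at the transition state and a bond order of 0.11 for N5-C8. The bonds of the two partners stand beside them, with a bond order of 1.60 for C1-C8 and a bond order of 1.57 for N5-N9.

I put those orders on a scale. C6-C1 stands at 26% of its change in bond order. N5-C8 stands at 11% of its change in bond order. The two forming bonds have made 18% of their change in bond order on average. The blind forecast that the transition state would be early holds: the transition state is early.

I still want the course of the path. Along the path the bonds change in one stage. Along the path C6-C1 changes before N5-C8.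

Next I follow the electrons between the partners. Partner A has taken up 0.11 e of charge at the transition state, and partner B has given up 0.11 e of charge at the transition state.

Then the orbitals. The two frontier levels that face each other are the HOMO of partner B at -6.2 eV at B3LYP-D3(BJ)/def2-SVP and the LUMO of partner A at -1.4 eV at B3LYP-D3(BJ)/def2-SVP. The gap from the HOMO of partner B to the LUMO of partner A at B3LYP-D3(BJ)/def2-SVP, 4.7 eV, is smaller than the gap from the HOMO of partner A to the LUMO of partner B at B3LYP-D3(BJ)/def2-SVP, 6.9 eV.

I have reached the energies, and I fix the convention now. Energies are given in electronic energy at ωB97M-V/def2-TZVP//B3LYP-D3(BJ)/def2-SVP in the gas phase and a barrier is counted from the complex of the two partners, unless something else is named.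

I start with the cost of bending each partner into its shape at the saddle point. The electronic distortion energy of partner A at B3LYP-D3(BJ)/def2-SVP in the gas phase, 11.2 kcal/mol, is larger than that of partner B, 4.1 kcal/mol. Against that cost stands an electronic interaction energy of -16.4 kcal/mol between the two distorted partners at the transition state at B3LYP-D3(BJ)/def2-SVP in the gas phase.

I look at the whole step from end to end. The path ends in a reaction energy of -65.2 kcal/mol between the minima at the two ends of the path, in electronic energy at ωB97M-V/def2-TZVP//B3LYP-D3(BJ)/def2-SVP in the gas phase.

One question remains: how high is the climb? The calculation gives a barrier that comes to 12.5 kcal/mol above the complex of the two partners, in electronic energy at ωB97M-V/def2-TZVP//B3LYP-D3(BJ)/def2-SVP in the gas phase. The blind forecast of 11.0 kcal/mol for the barrier in electronic energy above the complex of the two partners at ωB97M-V/def2-TZVP//B3LYP-D3(BJ)/def2-SVP in the gas phase came out 1.5 kcal/mol too low, which counts as a hit.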